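`C[c:7]1[n:2][n:6][cH:5][n:10][n:8]1.C1CC1[CH:1]=[CH2:4]`

What can be read off before any energy is known? Both members start from `C[c:7]1[n:2][n:6][cH:5][n:10][n:8]1`, which carries a methyl group on C7 and a hydrogen on C5. Its partner is an alkene with a methylene end, C4, and a substituted end, C1: `[CH2:4]=[CH:1]C1CC1` in the cyclopropyl member, `[CH2:4]=[CH:1][N+](=O)[O-]` in the nitro member. The bonds C7-C1 and C5-C4 form in both, so the varied group stands directly on an atom that gains a bond, and that atom ends up joined to the methyl-bearing C7.

What should such a change do? The forecaster reasoned that the electron-poor ring would use its lowest empty orbital against the highest filled orbital of the alkene. It thought the cyclopropyl group would raise that filled orbital through its bent ring bonds. The nitro group should lower it and widen the orbital gap. The forecaster concluded that the cyclopropyl member would have the lower barrier. It guessed the gap to be what swapping a weak donor for a strong acceptor would give.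

Barriers are counted from the separated molecules; unless something else is named they are given in electronic energy, in the gas phase, at ωB97M-V/def2-TZVP//B3LYP-D3(BJ)/def2-SVP. On the order of the two members, the blind forecast that the cyclopropyl member would have the lower barrier holds: the barrier in electronic energy above the separated molecules at ωB97M-V/def2-TZVP//B3LYP-D3(BJ)/def2-SVP in the gas phase for the cyclopropyl member, 14.2 kcal/mol, is lower than that for the nitro member, 15.3 kcal/mol. The blind forecast of 5.0 kcal/mol for the gap by which the cyclopropyl member would lie below the other, both barriers taken in electronic energy above the separated molecules at ωB97M-V/def2-TZVP//B3LYP-D3(BJ)/def2-SVP in the gas phase, came out 3.9 kcal/mol too large.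

What separates the two barriers, as a single figure? The barrier in electronic energy above the separated molecules at ωB97M-V/def2-TZVP//B3LYP-D3(BJ)/def2-SVP in the gas phase of the nitro member lies 1.1 kcal/mol above that of the cyclopropyl member.

A sceptic cannot stop at the barriers, and asks next what the transition states look like. Charges are IAO charges and bond orders are Wiberg bond orders in the IAO basis, at B3LYP-D3(BJ)/def2-SVP. Where on the path do the two saddle points lie? In the calculation, the transition state is early in both members. The group sits on C1. The bond to ask about is C7-C1, and then C5-C4 at the other end of the alkene, and with them the charges on C5, C1 and C4. Across the pair, the two members are about the same in the mean share of their change in bond order that the two forming bonds have made, the charge on C5, the charge on C1, the charge on C4 and the synchronicity, all at the transition state.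

What, then, of C7, the atom at the other end of the new bond to C1? In the optimised structures, the charge on C7 at the transition state of the nitro member, 0.21 e, is more positive than that at the transition state of the cyclopropyl member, 0.18 e.

Where does each step end? In the computed energies, the reaction energy in electronic energy between the separate, relaxed molecules of the two sides at ωB97M-V/def2-TZVP//B3LYP-D3(BJ)/def2-SVP in the gas phase for the cyclopropyl member, -25.9 kcal/mol, is lower than that for the nitro member, -23.8 kcal/mol.

And the two barriers at the level of the geometries? The calculation has it that the barrier in electronic energy above the separated molecules at B3LYP-D3(BJ)/def2-SVP in the gas phase for the cyclopropyl member, 10.0 kcal/mol, and that for the nitro member, 10.6 kcal/mol, are about the same.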